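Around the reacting atoms of the imidate `C/[N:1]=[C:7](\C(F)(F)F)[O:6][c:2]1ccc(-c2ccco2)cc1` stand three groups. N1 carries a methyl group, C7 carries a trifluoromethyl group, and C2 is a carbon of a benzene ring, which has a furyl group at the position para to C2. That furyl group is attached through the furan carbon next to the ring oxygen. N1 is joined to C7 by a double bond, and C7 is joined to O6 by a single bond. O6 in turn links C7 to the aryl carbon C2. Two atoms, O6 and C7, separate C2 from N1 in this molecule, and neither of the reacting atoms carries a formal charge. In the reaction the aryl ring shifts from oxygen to nitrogen: C2-O6 breaks and C2-N1 forms in the same step. Within the chain between them, C7-N1 drops to a single bond and O6-C7 rises to a double bond. The product `C[N:1]([C:7](C(F)(F)F)=[O:6])[c:2]1ccc(-c2ccco2)cc1` is a tertiary amide with a new carbonyl group at C7. N1 now bears three carbon atoms, namely the methyl carbon, C2 and C7, while C7 bears the doubly bonded O6 and the trifluoromethyl group. The numbers of 36 reactions of our own computing, each, as drawn, a Chapman rearrangement, stand together on a card (a summary in numbers, counted over reactions of one class) of this reaction's class; without exception they start from an aryl or pyridin-2-yl N-methylimidate, a phenyl acetimidate with an aryl or furyl group on nitrogen, or phenyl N-(3-methoxyphenyl)formimidate, with a second aromatic ring on the imidoyl carbon, on the ring that shifts or on nitrogen. The level is ωB97M-V/def2-TZVP//B3LYP-D3(BJ)/def2-SVP in the gas phase, the energies are electronic, and a barrier counts from the minimum at the reactant end of the path. The card's barriers have a median of 41.0 kcal/mol; eight of ten lie between 39.4 kcal/mol and 44.5 kcal/mol. The card's test on itself: each member is left out in turn and given the median of the others; the mean absolute error is 1.8 kcal/mol, and 53% of the estimates lie within two kcal/mol. Left out in its turn, this reaction is given 40.8 kcal/mol. This reaction's calculated barrier is 45.0 kcal/mol. Among the card's barriers this one lies over the upper end of the span that holds eight of ten. By 4.2 kcal/mol the estimate is too low: a miss larger than the card's mean error, 1.8 kcal/mol. At the saddle point, the card has C2-N1 between 1.81 Å and 1.89 Å in eight of ten reactions and estimates 1.83 Å; calculated: 1.92 Å; the card has C2-O6 between 1.69 Å and 1.79 Å in eight of ten reactions and estimates 1.70 Å; calculated: 1.80 Å.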